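`CCOC(=O)[C@H](C)[c:5]1[n:3][s:2][c:9](=O)[o:4]1`

On C5 of the ring sits a carbon that carries a hydrogen, a methyl group and the ester group. C5 itself is bonded to N3 and to O4, O4 is bonded to C9, and C9 bears a carbonyl oxygen outside the ring and is bonded to S2, which closes the ring through N3. The ring is five-membered and holds one nitrogen, one sulfur, one oxygen and two carbons. Drawn with labels on the reacting atoms, the step is `CCOC(=O)[C@H](C)[c:5]1[n:3][s:2][c:9](=O)[o:4]1>>CCOC(=O)[C@H](C)[C:5]#[N+:3][S-:2].O=[C:9]=[O:4]`. The step drawn here, read from left to right, is a loss of carbon dioxide from a 1,3,4-oxathiazol-2-one to a nitrile sulfide.

Two ring bonds break, C5-O4 and S2-C9. The right side of the drawing has C5 triply bonded to N3, with a positive charge on N3 and a negative charge on S2. C9 and O4 leave as part of carbon dioxide, where C9-O4 is drawn as a double bond. The carbon that bears the ester group stays attached to C5 on both sides of the arrow, and no bond of the ester group or the methyl group changes.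

The forecaster reasoned that carbon dioxide would be a very stable fragment and that the nitrile sulfide would be an energy-rich dipole. The products should then lie above the reactant in energy, and the transition state should resemble them and come late, with both breaking bonds stretched. The forecaster assumed that the carbon on C5 would neither conjugate with the ring nor polarise it strongly. The forecaster judged that this group would influence the barrier little. The forecaster reasoned that S2-C9 would be long and polarisable and the softer and weaker of the two breaking bonds. The forecaster argued that conjugation of O4 with the imine between C5 and N3 would keep C5-O4 shorter and stiffer. S2-C9 should therefore stretch first, and C5-O4 should snap only once sulfur had largely detached. The charge distribution of the nitrile sulfide should develop at that stage. The forecaster expected one concerted, asynchronous stage through a single transition state, with no intermediate. The forecaster pictured a thermally accessible but sluggish fragmentation, and it guessed a barrier to suit.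

The path can now be followed from the reactant end. The level is B3LYP-D3(BJ)/def2-SVP in the gas phase and the energies are given in electronic energy, unless something else is named; a barrier is counted from the minimum at the reactant end of the path. Bond orders are Wiberg bond orders in the IAO basis and charges are IAO charges. In the ring, the two bonds to watch are C5-O4 and S2-C9, the pair that the drawing breaks. At 1% of the stretch of the path in which the bonds change the electronic energy at B3LYP-D3(BJ)/def2-SVP in the gas phase is 3.2 kcal/mol above the minimum at the reactant end of the path, with C5-O4 at 1.43 Å (bond order 0.97), S2-C9 at 1.85 Å (0.98).

Two questions decide how this stretch reads: where the highest point lies, and whether the two ring bonds move as one. Where, then, does the crest stand? The transition state comes at 48% of the stretch of the path in which the bonds change. The blind forecast that the transition state would be late holds: judged by how far the bond changes have come, the transition state is late. Does a minimum appear anywhere between the two ends, or is there a single crest? As for the shape of the path, the forecast that the path would run in one stage holds: the path runs in one stage.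

How high is that crest above the reactant end? The climb comes out as a barrier of 32.7 kcal/mol in electronic energy above the minimum at the reactant end of the path at B3LYP-D3(BJ)/def2-SVP in the gas phase. Beside it stands a barrier of 39.5 kcal/mol in electronic energy above the minimum at the reactant end of the path at ωB97M-V/def2-TZVP//B3LYP-D3(BJ)/def2-SVP in the gas phase. The blind forecast of 32.0 kcal/mol for the barrier in electronic energy above the minimum at the reactant end of the path at B3LYP-D3(BJ)/def2-SVP in the gas phase came out 0.7 kcal/mol too low, which counts as a hit.

The two ring bonds come next. Do they change together, or one after the other? C5-O4 is half changed at 31% of the stretch of the path in which the bonds change, and S2-C9 is half changed at 49% of that stretch. At the transition state, S2-C9 is less advanced than C5-O4. On the sequence of the two ring bonds, the blind forecast that S2-C9 would change before C5-O4 along the path does not hold: along the path S2-C9 lags behind C5-O4.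

What do C5-O4 and S2-C9 look like close to the crest? At 49% of the stretch of the path in which the bonds change the electronic energy at B3LYP-D3(BJ)/def2-SVP in the gas phase is 32.7 kcal/mol above the minimum at the reactant end of the path, with C5-O4 at 2.07 Å (bond order 0.24), S2-C9 at 2.19 Å (0.52). The point at 49% of that stretch is not the path's end: its energy stands 22.9 kcal/mol above the minimum at the product end of the path. The step has a 9.8 kcal/mol reaction energy in electronic energy between the minima at the two ends of the path at B3LYP-D3(BJ)/def2-SVP in the gas phase.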